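`COC(=O)[N-:5]/[N+:8](C)=[N:6]/C.N#CC[CH:2]=[CH2:7]`

Draw the two dipoles side by side and the one difference sits on the end nitrogen. Each has a chain of three nitrogens. N6 carries a methyl group and is double-bonded to N8. N8 carries a methyl group and the formal plus charge. N5 carries the formal minus charge and the group that varies: methoxycarbonyl in `C/[N:6]=[N+:8](\C)[N-:5]C(=O)OC`, trifluoroacetyl in `C/[N:6]=[N+:8](\C)[N-:5]C(=O)C(F)(F)F`. The partner in both is `[CH2:7]=[CH:2]CC#N`, where C2 bears the cyanomethyl arm and C7 is the bare methylene end. Two bonds form, N6-C7 and N5-C2, and a ring of five atoms closes: N5, N8, N6, C7 and C2. The N6-N8 double bond drops to a single bond, and so does the C2-C7 double bond. The varied group therefore stands directly on an atom that gains a bond.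

The forecaster judged the dipole to be the electron-rich partner and the alkene a weak acceptor. It reasoned that the filled dipole orbital, concentrated on N5 and N6, would push into the empty alkene orbital. Anything that drained density from N5 should make that nitrogen a poorer nucleophile, and the gap to the empty alkene orbital should widen. The forecaster argued that the alkoxy oxygen of the ester would blunt the pull of its carbonyl. It reasoned that the three fluorines would make the other carbonyl a far stronger acceptor with no such offset. The forecaster pictured the nitrogen lone pair as more deeply delocalised there, and it reasoned that reaching the bonding geometry would need more reorganisation. The forecaster argued that a lowered empty orbital on the dipole could bring no help with this alkene. The forecaster concluded that the methoxycarbonyl member would have the lower barrier, and that the two barriers would lie apart by a clear gap.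

What follows is electronic energy at ωB97M-V/def2-TZVP on geometries from B3LYP-D3(BJ)/def2-SVP in the gas phase wherever nothing else is named, with each barrier counted from the separated molecules. Concerning the direction, the blind forecast that the methoxycarbonyl member would have the lower barrier holds: the barrier in electronic energy above the separated molecules at ωB97M-V/def2-TZVP//B3LYP-D3(BJ)/def2-SVP in the gas phase for the methoxycarbonyl member, 9.3 kcal/mol, is lower than that for the trifluoroacetyl member, 12.7 kcal/mol. The blind forecast of 1.5 kcal/mol for the gap by which the methoxycarbonyl member would lie below the other, both barriers taken in electronic energy above the separated molecules at ωB97M-V/def2-TZVP//B3LYP-D3(BJ)/def2-SVP in the gas phase, came out 1.9 kcal/mol too small, which counts as a hit. For the swap on N5, the calculation finds that the barrier in electronic energy above the separated molecules at ωB97M-V/def2-TZVP//B3LYP-D3(BJ)/def2-SVP in the gas phase of the methoxycarbonyl member lies 3.4 kcal/mol below that of the trifluoroacetyl member.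

Now to the transition states, both of them exo. By bond order is meant the Wiberg bond order in the IAO basis, by charge the IAO charge, at B3LYP-D3(BJ)/def2-SVP. The bond to ask about next is N5-C2, the one made by the nitrogen that holds the varied group. N5-C2 at the transition state of the trifluoroacetyl member, 2.19 Å, is longer than that bond at the transition state of the methoxycarbonyl member, 2.13 Å. Then comes the new bond at the other end of the dipole. N6-C7 at the transition state of the methoxycarbonyl member, 2.10 Å, is longer than that bond at the transition state of the trifluoroacetyl member, 2.01 Å. The two distances can also be read within one structure. N6-C7 at the transition state of the trifluoroacetyl member, 2.01 Å, is shorter than N5-C2, 2.19 Å. The methoxycarbonyl member has 2.10 Å for N6-C7 and 2.13 Å for N5-C2 at the transition state of the methoxycarbonyl member. On the position along the path, the transition state is early in both members.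

Next, the charges on the reacting atoms: the two members are about the same in the charge on N5, the charge on C7 and the charge on C2, all at the transition state. The two structures also show a charge of -0.17 e on N6 at the transition state of the methoxycarbonyl member and a charge of -0.15 e on N6 at the transition state of the trifluoroacetyl member. For the finished rings, the reaction energy in electronic energy between the separate, relaxed molecules of the two sides at ωB97M-V/def2-TZVP//B3LYP-D3(BJ)/def2-SVP in the gas phase for the trifluoroacetyl member, -47.1 kcal/mol, is higher than that for the methoxycarbonyl member, -48.3 kcal/mol. On the same optimised structures, the barrier in electronic energy above the separated molecules at B3LYP-D3(BJ)/def2-SVP in the gas phase for the methoxycarbonyl member, 1.9 kcal/mol, is lower than that for the trifluoroacetyl member, 4.1 kcal/mol.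

Does the N5-C2 distance at the transition state go along with the barrier here?

In this pair the lower barrier in electronic energy above the separated molecules at ωB97M-V/def2-TZVP//B3LYP-D3(BJ)/def2-SVP in the gas phase goes with the shorter N5-C2 distance at the transition state.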